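Let us start with what the forecaster had in front of it: the structures, the bonds that change, the level and the medium, and none of the numbers of the calculation. We write the step on the board as `Clc1cccc(/[CH:3]=[CH:6]/[CH2:1][B:7]2OCCO2)c1>>Clc1cccc([C@@H:3]([CH:6]=[CH2:1])[B:7]2OCCO2)c1`. As drawn, from left to right, this step is a 1,3-borotropic shift of an allylboron compound.

Reading the left side, we see boron B7 on the methylene carbon C1, C1 joined to C6, and C6 joined by the double bond to C3, which carries the benzene ring with its chlorine in the meta position. On the right side B7 sits on C3, and the double bond now joins C6 to C1, a methylene end. B7-C3 forms, B7-C1 breaks, C1-C6 rises to a double bond and C6-C3 drops to a single bond. B7 carries two ring oxygen atoms in both structures.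

What can be reasoned from this alone? The forecaster reasoned that the lone pairs of those two oxygen atoms would feed the empty p orbital on boron. It reasoned that this donation would weaken the Lewis acidity behind the bridging, and that the barrier would go up with that loss. The forecaster expected both boron-carbon bonds to be stretched beyond a normal single bond at the saddle point. It also expected the forming bond B7-C3 to be the longer of the two, since boron would be arriving at a secondary, hindered carbon. The forecaster judged that the product would lie slightly above the reactant, and that the step would be close to thermoneutral. It concluded that the transition state should be central. It guessed one figure for the barrier and one for each of the two distances.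

Now we turn to the calculation. How high is the climb? We need the convention for that: the level is ωB97M-V/def2-TZVP//B3LYP-D3(BJ)/def2-SVP in the gas phase and the energies are given in electronic energy, unless something else is named; a barrier is counted from the reactant at its lowest located minimum. Across the whole step we have a reaction energy in electronic energy between the separate, relaxed molecules of the two sides at ωB97M-V/def2-TZVP//B3LYP-D3(BJ)/def2-SVP in the gas phase that comes to 4.3 kcal/mol. On the way up the molecule faces a barrier of 40.4 kcal/mol in electronic energy above the reactant at its lowest located minimum at ωB97M-V/def2-TZVP//B3LYP-D3(BJ)/def2-SVP in the gas phase. The blind forecast of 30.0 kcal/mol for the barrier in electronic energy above the reactant at its lowest located minimum at ωB97M-V/def2-TZVP//B3LYP-D3(BJ)/def2-SVP in the gas phase was 10.4 kcal/mol too low.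

Next come the distances, one bond at a time. We take the bond that breaks. The path starts with B7-C1 at 1.57 Å at the reactant end of the path, and next comes B7-C1 at 1.92 Å at the transition state. For this breaking bond, the forecast of 2.10 Å for B7-C1 was 0.18 Å too long. Then we take the bond that forms, which has B7-C3 at 1.58 Å at the product end of the path and B7-C3 at 1.83 Å at the transition state. The forecast of 2.18 Å for B7-C3 was 0.35 Å too long. B7-C1 at the transition state, 1.92 Å, is longer than B7-C3, 1.83 Å. The forecast that the forming bond would be the longer of the two does not hold.

What moves at the saddle point? The optimised structure has a single imaginary frequency of 457i cm-1. B7-C1 makes up 56% of the stretching of the two forming and breaking bonds in the imaginary mode, and B7-C3 makes up 44% of the stretching of the two forming and breaking bonds in the imaginary mode.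

How far have the bonds changed there? The bond orders are of Wiberg's kind, in the IAO basis and the charges are IAO charges, at B3LYP-D3(BJ)/def2-SVP. The two bonds to boron stand as B7-C3 with a bond order of 0.49 at the transition state and B7-C1 with a bond order of 0.44. The carbon chain shows C1-C6 with a bond order of 1.33 and C6-C3 with a bond order of 1.19.

Charges go in pairs on this board, each atom beside itself. At the chain end we write a charge of -0.40 e on C1 at the reactant end of the path and a charge of -0.34 e on C1 at the transition state. At the benzylic carbon we write a charge of -0.16 e on C3 at the reactant end of the path and a charge of -0.22 e on C3 at the transition state. Boron has a charge of 0.50 e on B7 at the reactant end of the path and a charge of 0.50 e on B7 at the transition state.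

Now we follow the whole path. Along the path the bonds change in one stage. B7-C3 has covered 52% of the way to its product bond order at the transition state, and B7-C1 has covered 55% of the way to its product bond order. On average the two forming and breaking bonds stand at 54% of their change in bond order. As to where the saddle point stands on the path, the blind forecast that the transition state would be central holds: the saddle point is central.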